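Bonds to make and break, straight off the drawing: `[BH3-:9][NH3+:7].C[C:6](C)=[N:5]c1ccco1>>[BH2:9][NH2:7].C[CH:6](C)[NH:5]c1ccco1`. The step drawn here, read from left to right, is a transfer of two hydrogens from an amine borane to an imine. Two bonds form, H7-N5 and H9-C6, and two break, H7-N7 and B9-H9. Note the reactants: in `[BH3-:9][NH3+:7]`, B9 is joined to N7, with a formal minus charge on B9 and a formal plus charge on N7, and each of these two atoms carries three hydrogens. H7 comes off N7 and H9 comes off B9, one hydrogen from each atom. The imine `C[C:6](C)=[N:5]c1ccco1` has its double bond between C6 and N5. C6 carries two methyl groups. N5 carries a furan ring, a five-membered ring with one oxygen, attached through the ring carbon next to that oxygen. On the product side, C6-N5 drops to a single bond, and the former H9 sits on C6 beside the two methyl groups. In `C[CH:6](C)[NH:5]c1ccco1`, N5 holds the former H7, C6 and the furan ring. The other product, `[BH2:9][NH2:7]`, has two hydrogens on B9, two on N7, and no formal charges. As its zero a barrier has the separated molecules; the level is B3LYP-D3(BJ)/def2-SVP throughout, and the kind of energy is electronic; the structures are the gas-phase ones throughout, and a solvent model is laid on them in single-point calculations. This step's barrier is 5.3 kcal/mol in the gas phase and 15.6 kcal/mol in a conductor-like polarizable continuum model of acetonitrile: the change of medium shifts the barrier by +10.3 kcal/mol. With 117 steps of this class counted, the barrier shifts by a median of +9.4 kcal/mol, in eight of ten steps by +6.9 kcal/mol to +11.1 kcal/mol; this step, itself counted, lies within that span. For a further step that belongs to this class, to get the barrier in the conductor-like model of acetonitrile, add 9.4 kcal/mol to the one in the gas phase; the margin on that is 2.5 kcal/mol, the span's greatest distance from the median; such a margin leaves the continuum model's own error aside. For the step at hand, 5.3 kcal/mol plus 9.4 kcal/mol gives 14.7 kcal/mol, while the conductor-like model of acetonitrile gives 15.6 kcal/mol; the two lie 0.9 kcal/mol apart, inside the margin; the barrier in the gas phase, left as it is, lies 10.3 kcal/mol from the value computed in the conductor-like model of acetonitrile.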